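`[H]/[N:6]=[C:7](/C)N.[H]/[N:4]=[C:9](/C)N`

What can be read off the drawings before any number is trusted? The two reactants are the same molecule, `[H]/N=C(/C)N`. In one, carbon C7 is doubly bonded to nitrogen N6, which carries a hydrogen. In the other, C9 is doubly bonded to N4, which also carries a hydrogen. Each of these carbons also bears a methyl group and an amino group. The product `C[C@:7]1(N)[NH:6][C@@:9](C)(N)[NH:4]1` is a ring of four atoms in which carbon and nitrogen alternate. Two bonds are new: C9-N6 forms and N4-C7 forms. Inside the ring, C9-N4 drops to a single bond and C7-N6 drops to a single bond. Nothing is cut loose, and the reacting atoms themselves make up the ring of four at the transition state.

What would one make of this from the structures alone? The forecaster reasoned that each amino group pushes lone-pair density toward its imine nitrogen while the carbon stays open to attack. It expected that one nitrogen would therefore reach across to the other molecule's carbon while the second closure trailed, with N6 engaging C9 ahead of N4 and C7. The forecaster thought the asymmetry should be slight for two identical partners. It expected a single transition state and no true intermediate. The forecaster argued that the cost should come from giving up two double bonds and the delocalisation of both partners for a small ring. It also judged that the approach of the two pi systems would be electronically unfavourable. The forecaster assumed that the product would gain little energy, so the transition state should lie near the middle of the path.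

A sceptic needs conventions before figures. For the energies, what follows is electronic energy at B3LYP-D3(BJ)/def2-SVP in the gas phase wherever nothing else is named, with each barrier counted from the complex of the two partners. For the bonds, the charges are IAO charges and the bond orders are of Wiberg's kind, in the IAO basis.

Where do the four ring atoms stand at the start of the stretch? The calculation finds that 1% into the stretch of the path in which the bonds change, the electronic energy at B3LYP-D3(BJ)/def2-SVP in the gas phase stands at 28.4 kcal/mol above the complex of the two partners; C9-N6 is 2.28 Å long (bond order 0.05), N4-C7 is 2.28 Å long (0.05).

How high is the top? The calculation gives a barrier of 54.0 kcal/mol in electronic energy above the complex of the two partners at B3LYP-D3(BJ)/def2-SVP in the gas phase. A second level on the same geometry gives a barrier of 54.5 kcal/mol in electronic energy above the complex of the two partners at ωB97M-V/def2-TZVP//B3LYP-D3(BJ)/def2-SVP in the gas phase. On the height: the blind forecast of 35.0 kcal/mol for the barrier in electronic energy above the complex of the two partners at B3LYP-D3(BJ)/def2-SVP in the gas phase came out 19.0 kcal/mol too low.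

Where on the path does that top lie? By the calculation, the transition state comes at 43% of the stretch of the path in which the bonds change. On its position: the blind forecast that the transition state would be central holds: judged by how far the bond changes have come, the transition state is central.

What remains to be checked is the pair of new bonds beyond the top, side by side. There the calculation finds that 73% into the stretch of the path in which the bonds change, the electronic energy at B3LYP-D3(BJ)/def2-SVP in the gas phase stands at 38.5 kcal/mol above the complex of the two partners; C9-N6 is 1.75 Å long (bond order 0.76), N4-C7 is 1.75 Å long (0.76).

Does either bond get ahead of its twin? By the calculation, C9-N6 reaches half of its change at 47% of the stretch of the path in which the bonds change, and N4-C7 reaches half of its change at 48% of that stretch. On the sequence: the blind forecast that C9-N6 would change before N4-C7 along the path does not hold: along the path C9-N6 and N4-C7 change together. On the number of stages: the forecast that the path would run in one stage holds: along the path the bonds change in one stage.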